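What the forecaster could see was the pair of drawn structures, the list of bonds that change, and the method to be used; what it could not see was any distance, any bond order or any energy from the calculation. The reactant is `N[C:2](O)([OH:8])[C:7](O)=[CH2:5]`. In it C2 carries an amino group and two hydroxyl groups, one of them with the oxygen O8, and C2 is joined to C7, which bears a hydroxyl group of its own and a double bond to the methylene carbon C5. The product is `N[C@@:2]1(O)[CH2:5][C:7]1(O)[OH:8]`, a ring of three carbon atoms, C2, C5 and C7. To get there, C2-C5 forms, C7-O8 forms and C2-O8 breaks, so the hydroxyl group of O8 moves from C2 to the neighbouring carbon C7 while the ring closes. The reacting atoms C2, C5, C7 and O8 form a ring of four atoms at the transition state.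

The forecaster reasoned that O8 would leave C2 with its bonding electrons, helped by the lone pairs of the amino and hydroxyl groups that remain on C2. It reasoned that the double bond would then attack C2 through C5, that positive character would pass to C7, and that O8 would finally recombine there. The forecaster pictured O8 as a bridge between C2 and C7, roughly equidistant from both, and it expected the new contact to C7 to be slightly the shorter of the two. The forecaster argued that the cleavage of a strong carbon-oxygen bond, the closure of a three-membered ring and the loss of the enol would all make the climb costly. The forecaster thought that the donor groups would ease it somewhat. It judged that the product should lie above the reactant, so the saddle point should be displaced toward the product side.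

The geometry comes before the energies. The migrating oxygen starts from a C2-O8 distance of 1.42 Å at the reactant end of the path. The optimised saddle point has a C2-O8 distance of 2.15 Å at the transition state. On this breaking bond, the forecast of 2.05 Å for C2-O8 came out 0.10 Å too short, which counts as a hit. Toward the carbon that receives the hydroxyl group, the same structure has a C7-O8 distance of 1.71 Å, on the way to a C7-O8 distance of 1.39 Å at the product end of the path. The blind forecast of 1.95 Å for C7-O8 at the transition state came out 0.24 Å too long. The ring-closing contact remains to be placed: the saddle point has a C2-C5 distance of 2.47 Å, to be set beside a C2-C5 distance of 1.53 Å at the product end of the path.

How far each bond has come is a matter of bond orders, and for what follows the charges are IAO charges and the bond orders are of Wiberg's kind, in the IAO basis, at B3LYP-D3(BJ)/def2-SVP. For the departing oxygen, C2-O8 has made 84% of its change in bond order at the transition state. For its new attachment, C7-O8 has made 50% of its change in bond order, and for the ring closure, C2-C5 has made 4% of its change in bond order. The forecaster's guess that C5 would attack C2 before O8 recombined at C7 does not hold. The former double bond appears as C7-C5 with a bond order of 1.47. The charges tell where the electrons sit meanwhile. The oxygen goes from -0.55 e on O8 at the reactant end of the path to -0.68 e on O8 at the transition state. The methylene carbon goes from -0.38 e on C5 at the reactant end of the path to -0.60 e on C5 at the transition state. The average over the bonds gives the position along the path: the three forming and breaking bonds have made 46% of their change in bond order on average. As to where the saddle point lies, the blind forecast that the transition state would be late does not hold: the transition state is central.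

The energies remain. Throughout, the level is ωB97M-V/def2-TZVP//B3LYP-D3(BJ)/def2-SVP in the gas phase and the energies are given in electronic energy, unless something else is named; a barrier is counted from the minimum at the reactant end of the path. The two minima are linked by a reaction energy in electronic energy between the minima at the two ends of the path at ωB97M-V/def2-TZVP//B3LYP-D3(BJ)/def2-SVP in the gas phase that comes to 17.2 kcal/mol. The climb from the enol to the saddle point comes out as a 53.6 kcal/mol barrier in electronic energy above the minimum at the reactant end of the path at ωB97M-V/def2-TZVP//B3LYP-D3(BJ)/def2-SVP in the gas phase. Concerning that height, the blind forecast of 46.0 kcal/mol for the barrier in electronic energy above the minimum at the reactant end of the path at ωB97M-V/def2-TZVP//B3LYP-D3(BJ)/def2-SVP in the gas phase came out 7.6 kcal/mol too low.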